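The question: for the step `C[C:1](C)=[CH2:3].C[CH2:9][N:7]1C[C:4]1=O>>C[C:1](C)([CH3:3])[N:7]1C[C:4](=O)[CH:9]1C`, what barrier does each level of theory give, and how far does the number differ from level to level?

C9-C4, C3-H9 and C1-N7 are the three bonds that form. C9-H9 and N7-C4 are the two that break. C1-C3 drops to a single bond. The partners are an alkene, with two methyl groups on C1 and a methylene end at C3, and a three-membered ring made of N7, a methylene carbon and the carbonyl carbon C4. N7 carries an ethyl group, and C9 is the methylene carbon of that group, bearing H9. H9 passes from C9 to C3, which turns the methylene end into a methyl group. C1, with its two methyl groups and that new methyl group, ends up on N7 as a tert-butyl group. C9 takes the place of N7 on C4. The ring of the product has four atoms: N7, the methylene carbon, C4 with its carbonyl group, and C9, which keeps its methyl group.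

All of these changes belong to the same step, and at its saddle point the reacting atoms form a ring of six atoms. That saddle point and the minima on both sides were optimised at B3LYP-D3(BJ)/def2-SVP in the gas phase. The other levels, B3LYP/def2-SVP, M06-2X/def2-TZVP and ωB97M-V/def2-TZVP, are single points on those geometries.

What does each change of level do to the barrier, in which direction and by how much? And what height does the barrier have at each level?

For all that comes now, energies are given in electronic energy at B3LYP-D3(BJ)/def2-SVP in the gas phase, unless something else is named, and a barrier is counted from the separated molecules. Take the dispersion term of the geometry's own level: at B3LYP-D3(BJ)/def2-SVP, in electronic energy, the D3(BJ) dispersion term lowers the barrier, counted from the separated molecules, by 9.4 kcal/mol. Turning to the next level, set against B3LYP-D3(BJ)/def2-SVP, M06-2X/def2-TZVP//B3LYP-D3(BJ)/def2-SVP raises the barrier, counted from the separated molecules, by 9.2 kcal/mol, both in electronic energy in the gas phase. For the last level of the series, set against B3LYP-D3(BJ)/def2-SVP, ωB97M-V/def2-TZVP//B3LYP-D3(BJ)/def2-SVP raises the barrier, counted from the separated molecules, by 9.1 kcal/mol, both in electronic energy in the gas phase.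

The barriers themselves remain, in the same order of levels. On the geometries optimised at B3LYP-D3(BJ)/def2-SVP, the saddle point's and those of the minima on both sides, the barrier in electronic energy above the separated molecules in the gas phase comes to 52.0 kcal/mol at B3LYP-D3(BJ)/def2-SVP, 61.4 kcal/mol at B3LYP/def2-SVP, 61.2 kcal/mol at M06-2X/def2-TZVP and 61.0 kcal/mol at ωB97M-V/def2-TZVP.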